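The forecaster thought at once of a ring closure in one go. It reasoned that the carbon end and the oxygen end of the three-atom unit would add across the alkene. What can be read off the drawing is this: `C[C:8]#[N+:1][O-:2].COC(=O)[C:7](Br)=[CH2:9]>>COC(=O)[C@:7]1(Br)[C:8](C)=[N:1][O:2][CH2:9]1`. C8-C7 forms and O2-C9 forms, and the product carries a five-membered ring. C7 bears the bromine and the ester group, while C9 is a plain methylene end.

The rest of the reasoning, kept brief for my own use. The forecaster reasoned that the groups on C7 would get in the way of the incoming carbon, so that C8-C7 should be the longer of the two new contacts. It expected O2-C9, at the open methylene end, to be the shorter one. The forecaster argued that both contacts should still be long at the top of the path, with the ring not yet closed, so that the transition state should be called early. On the energy side the forecaster assumed that the electronic climb would be moderate. It thought that bringing two free molecules into one in the gas phase would add a good deal in free energy on top of that.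

A word on names: partner A is `C[C:8]#[N+:1][O-:2]`, which bears N1, O2 and C8, and partner B is `[CH2:9]=[C:7](Br)C(=O)OC`, which bears C7 and C9.

Geometry comes next. At the saddle point the reacting atoms form a ring of five atoms, with the ester carbonyl group s-cis to the reacting C7-C9 double bond. The carbon-carbon contact in the optimised structure shows a C8-C7 distance of 2.25 Å at the transition state. The forecast of 2.35 Å for C8-C7 came out 0.10 Å too long, which counts as a hit. For reference, the finished ring has a C8-C7 distance of 1.51 Å at the product end of the path. The other contact comes out as an O2-C9 distance of 2.11 Å at the transition state. On that oxygen-carbon distance, the forecast of 2.20 Å for O2-C9 came out 0.09 Å too long, which counts as a hit. In the closed ring this bond reaches an O2-C9 distance of 1.43 Å at the product end of the path.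

Now the cost of getting there. A note on conventions: energies are given in free energy (low modes after Grimme, 1 atm) at ωB97M-V/def2-TZVP//B3LYP-D3(BJ)/def2-SVP in the gas phase, unless something else is named, and a barrier is counted from the separated molecules. Splitting the electronic climb into its parts, the 20.2 kcal/mol of electronic energy to distort partner A, the 6.2 kcal/mol of electronic energy to distort partner B and the electronic interaction energy of -19.3 kcal/mol between them add up to the barrier of 7.1 kcal/mol in electronic energy above the separated molecules at B3LYP-D3(BJ)/def2-SVP in the gas phase. Worth remembering which molecule pays for the bending: the electronic distortion energy of partner B at B3LYP-D3(BJ)/def2-SVP in the gas phase, 6.2 kcal/mol, is smaller than that of partner A, 20.2 kcal/mol. On the orbital side, the gap from the HOMO of partner A to the LUMO of partner B at B3LYP-D3(BJ)/def2-SVP, 5.1 eV, is smaller than the gap from the HOMO of partner B to the LUMO of partner A at B3LYP-D3(BJ)/def2-SVP, 8.0 eV. For the definitions of charge and bond order, the charges are IAO charges and the bond orders are of Wiberg's kind, in the IAO basis, at B3LYP-D3(BJ)/def2-SVP. As for the charge that passes between the two molecules, partner A has given up 0.07 e of charge at the transition state. A continuum solvent changes the picture as follows: going from the gas phase to the SMD (solvation model based on density) continuum model of acetonitrile at B3LYP-D3(BJ)/def2-SVP, in electronic energy, raises the barrier, counted from the separated molecules, by 1.9 kcal/mol. The product side lies at a -29.8 kcal/mol reaction energy in free energy (low modes after Grimme, 1 atm) between the separate, relaxed molecules of the two sides at ωB97M-V/def2-TZVP//B3LYP-D3(BJ)/def2-SVP in the gas phase. The quantity that was asked for is the free energy of activation, and the calculation finds a barrier in free energy (low modes after Grimme, 1 atm) above the separated molecules at ωB97M-V/def2-TZVP//B3LYP-D3(BJ)/def2-SVP in the gas phase that comes to 24.5 kcal/mol. The blind forecast of 26.0 kcal/mol for the barrier in free energy (low modes after Grimme, 1 atm) above the separated molecules at ωB97M-V/def2-TZVP//B3LYP-D3(BJ)/def2-SVP in the gas phase came out 1.5 kcal/mol too high, which counts as a hit.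

What is left is how far the bonds have come at the saddle point. Along the whole course the path has a single stage, and along the path O2-C9 and C8-C7 change together. Bond by bond, C8-C7 stands at 27% of its change in bond order at the transition state and O2-C9 stands at 33% of its change in bond order. The old multiple bonds of the two partners keep a bond order of 2.14 for C8-N1 and a bond order of 1.54 for C7-C9. As an overall measure, on average the two forming bonds stand at 30% of their change in bond order. On the position of the saddle point along the path, the blind forecast that the transition state would be early holds: the transition state is early.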